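How high is the barrier of the step `CCCc1ccc(-[c:6]2[n:2][n:9][n:7](C)[n:4]2)cc1>>CCCc1ccc([C:6]#[N+:4][N-:7]C)cc1.[N:2]#[N:9]`, and what does its transition state look like?

At first sight of the structures the forecaster thought that a fairly stable ring would have to break up before the strong triple bond of dinitrogen paid anything back. As drawn, from left to right, this step is a loss of dinitrogen from a 2,5-disubstituted tetrazole to a nitrile imine.

The reactant is a five-membered ring of one carbon and four nitrogens. Going round it one meets C6, N2, N9, N7 and N4, and then C6 again. C6 carries the propylphenyl group and N7 carries the methyl group. Two bonds break, C6-N2 and N7-N9. N2 and N9 leave as dinitrogen, drawn with a triple bond, while C6, N4 and N7 remain as a chain. That chain is drawn with a triple bond between C6 and N4, a formal positive charge on N4 and a formal negative charge on N7. The propylphenyl group stays on C6 and the methyl group stays on N7.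

The forecaster reasoned that the nitrile imine would be a high-energy fragment and that the step would therefore run uphill in electronic energy. The forecaster concluded that the transition state would resemble the products and lie late on the path. The forecaster expected C6-N2 and N7-N9 to be stretched beyond a normal single bond at the saddle point and to sit near one common length there. It expected the barrier to carry the cost of breaking up the ring. It also expected the propylphenyl group and the methyl group to ease the barrier somewhat and to leave the character of the step alone.

Now to the calculation, beginning with the overall form of the path. The path has a single stage.

The geometry comes next, one breaking bond at a time. The optimised ring has a C6-N2 distance of 1.36 Å at the reactant end of the path. The saddle point has a C6-N2 distance of 1.83 Å at the transition state. The forecast of 2.00 Å for C6-N2 came out 0.17 Å too long.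

The second breaking bond is taken the same way. The optimised ring has an N7-N9 distance of 1.33 Å at the reactant end of the path. The saddle point has an N7-N9 distance of 2.14 Å at the transition state. The forecast of 2.08 Å for N7-N9 came out 0.06 Å too short, which counts as a hit. The two breaking bonds lie further from one common length than the forecaster expected, with N7-N9 the longer.

Distances alone leave open how much bonding remains across these stretched contacts. By bond order is meant the Wiberg bond order in the IAO basis, by charge the IAO charge, at B3LYP-D3(BJ)/def2-SVP. The saddle point shows a bond order of 0.50 for C6-N2 at the transition state and a bond order of 0.34 for N7-N9. The bond order of N7-N9 at the transition state, 0.34, is smaller than that of C6-N2, 0.50. The saddle point also shows a bond order of 1.86 for C6-N4 at the transition state and a bond order of 2.51 for N9-N2.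

The place of the saddle point on the path can now be read from the breaking bonds. C6-N2 has made 63% of its change in bond order, and N7-N9 has made 74% of its change in bond order. On average the two breaking bonds stand at 69% of their change in bond order. The blind forecast that the transition state would be late holds: the transition state is late.

The charges give a further view of the same structure, each read beside the value for the same atom in the reactant. The nitrogen with the methyl group shows a charge of 0.15 e on N7 at the reactant end of the path and a charge of -0.17 e on N7 at the transition state. Of the two atoms that leave as dinitrogen, the one bonded to C6 in the ring shows a charge of -0.22 e on N2 at the reactant end of the path and a charge of -0.07 e on N2 at the transition state. Its neighbour in the ring shows a charge of -0.10 e on N9 at the reactant end of the path and a charge of -0.05 e on N9 at the transition state. The ring carbon with the propylphenyl group shows a charge of 0.17 e on C6 at the reactant end of the path and a charge of 0.10 e on C6 at the transition state.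

What remains is the energy, the question the exam put at the start. For all that follows, the level is ωB97M-V/def2-TZVP//B3LYP-D3(BJ)/def2-SVP in the gas phase and the energies are given in electronic energy, unless something else is named; a barrier is counted from the minimum at the reactant end of the path. The step as drawn comes with a reaction energy in electronic energy between the minima at the two ends of the path at ωB97M-V/def2-TZVP//B3LYP-D3(BJ)/def2-SVP in the gas phase that comes to 26.7 kcal/mol. The climb to the saddle point comes out as a barrier in electronic energy above the minimum at the reactant end of the path at ωB97M-V/def2-TZVP//B3LYP-D3(BJ)/def2-SVP in the gas phase that comes to 51.6 kcal/mol. The blind forecast of 42.0 kcal/mol for the barrier in electronic energy above the minimum at the reactant end of the path at ωB97M-V/def2-TZVP//B3LYP-D3(BJ)/def2-SVP in the gas phase came out 9.6 kcal/mol too low.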